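`CCC[C:3]1=[C:5](OC)[CH2:4][C:7](=O)[O:9][CH2:1]1>>CCC[C:3]([C:5](OC)=[CH2:4])=[CH2:1].O=[C:7]=[O:9]`

`CO[C:5]1=[C:3](c2ncco2)[CH2:1][O:9][C:7](=O)[CH2:4]1>>CO[C:5]([C:3](c1ncco1)=[CH2:1])=[CH2:4].O=[C:7]=[O:9]`

Each of the two reactions drawn here, read from left to right, is a retro-hetero-Diels-Alder loss of carbon dioxide from a 3,6-dihydro-2-pyranone to a diene.

The single change between the two structures stands on C3: the propyl member carries a straight propyl chain there, and the oxazol-2-yl member carries a five-membered oxazole ring, joined through its carbon between the ring nitrogen and the ring oxygen. The rest of the drawing is common to both. Each reactant is a six-membered cyclic ester with one ring oxygen and one ring double bond. Round the ring from the carbonyl carbon C7 come O9, the methylene C1, C3, C5 and the methylene C4, which is bonded back to C7. The ring double bond joins C3 and C5, and C5 bears a methoxy group. In both reactions C4-C7 breaks and C1-O9 breaks. No bond joins atoms that were apart. C4-C5 rises to a double bond, C3-C1 rises to a double bond, O9-C7 rises to a double bond, and C5-C3 drops to a single bond. The varied group sits on C3, which keeps its three neighbours and stands next to C1, an end of a breaking bond. The products are carbon dioxide, built from C7, O9 and the carbonyl oxygen, and a diene with methylene ends at C1 and C4, the methoxy group on C5 and the varied group on C3.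

The two barriers have the same kind of zero: the reactant at its lowest located minimum; both levels use one set of geometries, optimised at B3LYP-D3(BJ)/def2-SVP; no lower barrier is named where the two lie within 1.0 kcal/mol; all barriers here are electronic energies in the gas phase. At B3LYP-D3(BJ)/def2-SVP the barrier is 29.4 kcal/mol for the propyl member and 33.4 kcal/mol for the oxazol-2-yl member; the propyl member's is the lower by 4.0 kcal/mol. The propyl member's barrier stands at 33.6 kcal/mol and the oxazol-2-yl member's at 37.0 kcal/mol at ωB97M-V/def2-TZVP, a gap of 3.4 kcal/mol with the propyl member as the lower. The propyl member's barrier moves by +4.2 kcal/mol from B3LYP-D3(BJ)/def2-SVP to ωB97M-V/def2-TZVP, the oxazol-2-yl member's by +3.6 kcal/mol; taken as the oxazol-2-yl member's barrier less the propyl member's, the gap is +4.0 kcal/mol at B3LYP-D3(BJ)/def2-SVP and +3.4 kcal/mol at ωB97M-V/def2-TZVP, a move of 0.6 kcal/mol. Over 387 counted pairs, made of 306 reactions of this class, 5.7 kcal/mol is the median size of a barrier's move and 0.6 kcal/mol that of a gap's; eight of ten gaps move by 1.3 kcal/mol or less; the order that is called at B3LYP-D3(BJ)/def2-SVP, in 267 pairs, stands at ωB97M-V/def2-TZVP in 226, is turned round in none and is too close to call in 41; this pair is among those counted. For a further pair of this class, the gap at B3LYP-D3(BJ)/def2-SVP carries over to ωB97M-V/def2-TZVP as it is, within 1.3 kcal/mol in eight cases of ten; the barriers themselves move at least twice as far: 5.7 kcal/mol in the median against 0.6 kcal/mol; how true either level is lies outside these numbers. Worked on this pair: a move of 0.6 kcal/mol, within the allowance of 1.3 kcal/mol; the pair's order holds: the propyl member has the lower barrier at B3LYP-D3(BJ)/def2-SVP and at ωB97M-V/def2-TZVP.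

How often such an estimate holds was counted on some computed cases of the class; for further cases it may hold less often.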